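In `C[O:6][C:9](=O)[CH:8]=[CH2:5]>>C[O:6][CH:8]1[C:9](=O)[CH2:5]1`, which bonds have to be made and broken among C9, C8, C5 and O6? The class of this step gathers steps that start from one molecule, drawn from a public data set and recomputed alike, in each of which, as here, a carbon-carbon bond forms, a carbon-oxygen bond forms, a carbon-oxygen bond breaks and a carbon-carbon double bond becomes a single bond. In the steps of one class the same bonds change and the same ones share an atom; the members have at most 10 non-hydrogen atoms.

C9-C5 and C8-O6 are the two bonds to be made, and C9-O6 is the one to be broken. C8-C5 drops to a single bond.

What does the starting molecule carry at these atoms? The reactant `[CH2:5]=[CH:8][C:9](=O)[O:6]C` is methyl acrylate. C9 is its ester carbon, bonded to the carbonyl oxygen, to O6 and to C8. O6 carries the methyl group. C8 bears one hydrogen and is double-bonded to C5, a terminal methylene carbon with two hydrogens.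

What is new in the product `C[O:6][CH:8]1[CH2:5][C:9]1=O`? It is a cyclopropanone, with a three-membered ring of C5, C8 and C9. C8 now bears the methoxy group and one hydrogen, C9 is the carbonyl carbon of the ring, and C5 is the methylene of the ring.

What shape do the reacting atoms take on the path between these two molecules? At the saddle point, C9, C5, C8 and O6 form a ring of four atoms.

Geometries from B3LYP-D3(BJ)/def2-SVP; on them electronic energies in the gas phase, barriers from the minimum at the reactant end of the path. This step's barrier reads 88.3 kcal/mol at M06-2X/def2-TZVP and 86.5 kcal/mol at ωB97M-V/def2-TZVP, a move by -1.8 kcal/mol. The 125 steps of its class computed alike show -2.7 kcal/mol in the median for that change, eight of ten between -3.8 kcal/mol and -1.8 kcal/mol: this step lies at the upper edge of that span. For a next step computed alike expect the barrier at ωB97M-V/def2-TZVP within 1.1 kcal/mol of its barrier at M06-2X/def2-TZVP plus the class's median: it held in eight of ten or more of these steps. Left as it stands, this step's 88.3 kcal/mol at M06-2X/def2-TZVP lies 1.8 kcal/mol from its barrier at ωB97M-V/def2-TZVP; adding the median gives 85.6 kcal/mol and leaves 0.9 kcal/mol: within the allowance. The 125 steps counted include this step.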